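`COC(=O)OC[C@@:8]1([Cl:3])[N:5]=[N:6]1>>COC(=O)OC[C:8][Cl:3].[N:5]#[N:6]`

`COC[C@:8]1([Cl:3])[N:5]=[N:6]1>>COC[C:8][Cl:3].[N:5]#[N:6]`

As drawn, from left to right, either reaction is a loss of dinitrogen from a diazirine to a carbene.

The single change between the two structures lies in the group on the methylene carbon. In the methoxycarbonyloxy member that carbon bears a methoxycarbonyloxy group, an oxygen joined to a carbonyl carbon that in turn carries a methoxy group; in the methoxy member it bears a methoxy group, an oxygen joined directly to a methyl carbon. Each reactant contains a three-membered ring of one carbon and two nitrogen atoms, with a double bond between the nitrogens. In both members the ring carbon is C8 and the nitrogens are N5 and N6. Outside the ring, C8 carries the chlorine Cl3 and the methylene carbon. The reaction as drawn breaks two bonds, C8-N5 and C8-N6, and forms none. N5-N6, drawn double in the ring, is drawn triple in the product. The changed group sits on no reacting atom and next to none: the methylene carbon lies between it and C8. The products in each case are dinitrogen, made up of N5 and N6, and a carbene in which C8 is bonded to Cl3 and to the methylene carbon, with the changed group still in place.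

All barriers here are electronic energies in the gas phase; either member's barrier starts from the reactant at its lowest located minimum; the energies at both levels rest on the geometries optimised at B3LYP-D3(BJ)/def2-SVP; which barrier is the lower is said only for gaps over 1.0 kcal/mol. At B3LYP-D3(BJ)/def2-SVP the calculation gives 32.0 kcal/mol for the methoxycarbonyloxy member and 33.3 kcal/mol for the methoxy member; between the two lies a gap of 1.3 kcal/mol, the methoxycarbonyloxy member being the lower. For the methoxycarbonyloxy member the barrier at ωB97M-V/def2-TZVP is 32.0 kcal/mol, for the methoxy member it is 33.6 kcal/mol; the gap is 1.6 kcal/mol, and the lower barrier is the methoxycarbonyloxy member's. With the change of level the methoxycarbonyloxy member's barrier moves by 0.0 kcal/mol and the methoxy member's by +0.3 kcal/mol; the gap between the two, counted as the methoxy member's barrier less the methoxycarbonyloxy member's, changes from +1.3 kcal/mol to +1.6 kcal/mol, by 0.3 kcal/mol. Across 102 counted pairs of 78 reactions in this class, the same change of level moves a barrier by 0.6 kcal/mol in the median and a pair's gap by 0.6 kcal/mol, sizes without sign; eight of ten gaps move by 1.2 kcal/mol or less; of the 60 pairs whose gap is called at B3LYP-D3(BJ)/def2-SVP, the order is kept at ωB97M-V/def2-TZVP by 58, turned round by none and too close to call for 2; this pair is one of those counted. Should a further pair of this class come up, carry the gap over from B3LYP-D3(BJ)/def2-SVP to ωB97M-V/def2-TZVP unchanged and allow 1.2 kcal/mol, which covers eight cases of ten; a barrier by itself moves by 0.6 kcal/mol in the median, no further than a gap (0.6 kcal/mol); what is counted is how the change of level carries through a pair, not the error of either level. Here the gap moves by 0.3 kcal/mol and so lies within the 1.2 kcal/mol that eight of ten keep; the pair's order holds: the methoxycarbonyloxy member has the lower barrier at B3LYP-D3(BJ)/def2-SVP and at ωB97M-V/def2-TZVP.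

How often such an estimate holds was counted on some computed cases of the class; for further cases it may hold less often.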